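The bonds that have to be made and broken, label by label, are all in this drawing: `COC(=O)[C:10]1=[CH:2][C@@H:8]2[C:7](=O)[O:11][C@H:4]1[C:9](c1cccs1)=[CH:6]2>>COC(=O)[c:10]1[cH:2][cH:8][cH:6][c:9](-c2cccs2)[cH:4]1.O=[C:7]=[O:11]`. The step drawn here, read from left to right, is a retro-Diels-Alder loss of carbon dioxide from the bicyclic adduct of a 2-pyrone and an alkyne.

Note to self, read the reactant carefully. It is a single bicyclic molecule with two bridgehead carbons, C8 and C4, each carrying one hydrogen. Three two-atom bridges connect them. In the first, C2 stands on C8 and C10 on C4, with a double bond between C2 and C10. In the second, C6 stands on C8 and C9 on C4, again with a double bond between the bridge atoms. The third is the lactone bridge: the carbonyl carbon C7 on C8, and the ring oxygen O11 on C4. Any two bridges make a six-membered ring, and the all-carbon one runs C8, C2, C10, C4, C9, C6.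

Substituents: C10 bears the methyl ester group, C9 bears a thienyl group, attached through the ring carbon next to sulfur, and C2 and C6 each carry one hydrogen. Neither the ester group nor the thiophene ring appears among the bonds that change.

Now the changes. C8-C7 breaks and C4-O11 breaks, and these are the only two bonds lost. No pair of atoms gets a bond it did not already have. The lactone bridge comes away as carbon dioxide: C7 keeps its carbonyl oxygen, and O11-C7 rises to a double bond. In the carbon ring, C8-C2, C8-C6, C10-C4 and C4-C9 gain double-bond character. C2-C10 and C6-C9, the two double bonds of the reactant, drop to the order of a benzene ring bond.

New in the organic product is that benzene ring, with the ester and thienyl groups meta to each other across C4, and the two stereocentres gone.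

Both barriers count from the reactant at its lowest located minimum, at B3LYP-D3(BJ)/def2-SVP, with geometries and harmonic frequencies of that level, as an ideal gas at 298.15 K and 1 atm; in this class one molecule passes through the saddle point. The Gibbs free energy of activation is the electronic barrier plus the changes in zero-point energy and thermal enthalpy, plus the entropy term, which is minus the temperature times the change in entropy. This reaction's barrier: 16.0 kcal/mol in electronic energy, 14.0 kcal/mol in free energy; the correction is -2.0 kcal/mol. By itself the entropy term is -0.3 kcal/mol: on one molecule's way to the saddle point, translation and nearly all rotation stay as they were. Four in five of 163 counted reactions of the class show a correction from -2.2 kcal/mol to -1.5 kcal/mol, median -1.9 kcal/mol; here it lies inside that range. For a further reaction of the class: its electronic barrier less 1.9 kcal/mol, margin 0.4 kcal/mol: enough in at least four of five counted reactions. What the median correction gives here, 14.1 kcal/mol, misses the computed 14.0 kcal/mol by 0.1 kcal/mol: inside the margin.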